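One bond to break and one to make in `CC(C)C/[C:9](=[C:4](\C)[CH3:1])[CH:3]=[O:7]>>CC(C)C/[C:9]([C:4](C)=[CH2:1])=[CH:3]/[OH:7]`: H1-C1 breaks and H1-O7 forms. As drawn, from left to right, this step is a [1,5] sigmatropic shift of hydrogen from a methyl group, cis to the carbonyl group, to the oxygen of an enone or enal, giving a dienol. I check the drawing. C1 is a methyl carbon on C4. C4 is double-bonded to C9, C9 carries C3, and C3 is double-bonded to O7. So H1 has to travel from C1 to O7. C1-C4 rises to a double bond. C9-C3 rises to a double bond. C4-C9 drops to a single bond. C3-O7 drops to a single bond. The branched chain on C9 is drawn alike on both sides, and I leave it there.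

Now the structures I work with. I take the saddle point and the minima on both sides as optimised at B3LYP-D3(BJ)/def2-SVP in gas phase. Every other level here is a single point on those same structures. How high is the saddle point above the enal? What happens to that number at B3LYP/def2-SVP, and what at ωB97X-D/def2-SVP? And where does the dienol stand against the enal?

One convention goes down now: what follows is electronic energy at B3LYP-D3(BJ)/def2-SVP in the gas phase wherever nothing else is named, with each barrier counted from the reactant at its lowest located minimum.

Shifts come before barriers. I start with the dispersion term. At B3LYP-D3(BJ)/def2-SVP, in electronic energy, the D3(BJ) dispersion term moves the barrier, counted from the reactant at its lowest located minimum, by 0.2 kcal/mol, which counts as about the same. Then the second shift. Going from B3LYP-D3(BJ)/def2-SVP to ωB97X-D/def2-SVP//B3LYP-D3(BJ)/def2-SVP, in electronic energy in the gas phase, raises the barrier, counted from the reactant at its lowest located minimum, by 2.0 kcal/mol.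

Now the barriers, from the geometry's own level onward, in the same order. The passage of H1 from C1 to O7 meets a barrier in electronic energy above the reactant at its lowest located minimum at B3LYP-D3(BJ)/def2-SVP in the gas phase that comes to 26.7 kcal/mol. With the dispersion term gone, the step has a barrier in electronic energy above the reactant at its lowest located minimum at B3LYP/def2-SVP//B3LYP-D3(BJ)/def2-SVP in the gas phase that comes to 26.5 kcal/mol. The same saddle point then carries a barrier in electronic energy above the reactant at its lowest located minimum at ωB97X-D/def2-SVP//B3LYP-D3(BJ)/def2-SVP in the gas phase that comes to 28.7 kcal/mol.

I turn to the two ends of the step. For enal to dienol, the calculation gives a reaction energy in electronic energy between the separate, relaxed molecules of the two sides at B3LYP-D3(BJ)/def2-SVP in the gas phase that comes to 9.3 kcal/mol. Beside it I put a reaction energy in electronic energy between the separate, relaxed molecules of the two sides at B3LYP/def2-SVP//B3LYP-D3(BJ)/def2-SVP in the gas phase that comes to 9.6 kcal/mol. The step closes with a reaction energy in electronic energy between the separate, relaxed molecules of the two sides at ωB97X-D/def2-SVP//B3LYP-D3(BJ)/def2-SVP in the gas phase that comes to 9.3 kcal/mol.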